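Every bond stays in place in both molecules, and each one finishes as the same drawing it started from. The first is `c1csc2[n:2][c:3]([c:7](/[CH:8]=N/N=C(N)N)n21)-[c:4]1[c:6](cc(OC)c([cH:9]1)OC)[N+:5]([O-])=O`, molecule A, and the second is `c1c(OC)[c:17]([N+](=[O:10])[O-])[c:11](-[c:16]2[n:15]c3sc(cn3[c:18]2/[CH:13]=N/N=C(N)N)Cl)[c:14]([O:12]C)c1`, molecule B.

The source of both geometries and energies is OrbMol v2, which is a neural network potential. Each joins a six-membered ring to a fused pair of five-membered rings, one holding sulfur and the other two nitrogens, and the single bond between those parts is the moving part. In each the step is a biaryl-type turn through the plane. The fused side looks alike in both, with a ring nitrogen on one flank and, on the other, a carbon that starts a chain of linked nitrogens ending in a carbon with two amino groups. Around C3-C4 of molecule A, C6 bears a nitro group, C9 bears a hydrogen, C7 bears an alkene or imine carbon and N2 is bare. Around C11-C16 of molecule B, C17 bears a nitro group, C14 bears a methoxy group, N15 is bare and C18 bears an alkene or imine carbon. A nitro group flanks the moving bond in each, and the difference there comes down to one position, C9 against C14.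

Molecule A first. Going through the plane brings C7 of molecule A past C9 and N2 past C6. The twist of one ring against the other of molecule A reads 5° at the top, against about 55° at the outset and about 60° at the finish. N5 is the nitro nitrogen. The group joined through C6-N5 of molecule A turns as well. For the next contact, H8 sits on the chain carbon attached to C7, and H9 sits on C9. On the edge where C7 of molecule A faces C9, the closest contact at the top is H8···H9 at 1.87 Å. Gas-phase electronic energy is meant, measured from the starting form. My notes list a saddle point 6.4 kcal/mol above the start for molecule A. A single starting conformer stands behind each barrier. The end minus the start of molecule A comes to 0.1 kcal/mol, and the two count as level. The potential was built to copy ωB97M-V/def2-TZVPD.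

Now molecule B, with its labels sorted out first: O12 is the methoxy oxygen on C14, O10 is a nitro oxygen on C17, and H13 sits on the chain carbon attached to C18. At the top C14 of molecule B faces N15 and C17 faces C18. The angle between the two ring planes of molecule B moves from about 70° through 3° at the top to about 70°. At the top the torsion angle C14-C11-C16-C18 of molecule B comes to 175°. At the top, where C14 of molecule B meets N15, O12···N15 is down to 2.49 Å. On the edge where C17 of molecule B faces C18, the closest contact at the top is O10···H13 at 2.16 Å. C11-C16 of molecule B goes from 1.48 Å at the outset to 1.50 Å at the top and to 1.48 Å at the finish. At the top the angle C11-C16-N15 of molecule B comes to 117°; it is 121° at the outset and 121° at the finish. Then comes a climb of 16.4 kcal/mol to the saddle point for molecule B. One transition state was found per molecule, and others may exist. The end of molecule B lies at 0.0 kcal/mol against the start, which counts as level.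

Molecule A passes over a barrier 10.0 kcal/mol lower than that of molecule B. Away from the moving bond, the sulfur ring of molecule B carries chlorine on the carbon next to sulfur, where molecule A has hydrogen, and the methoxy groups sit at other ring positions. The molecules differ in more than the groups next to the axis.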